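Which bonds change in the step `C[O:9][C:6](=O)[N:7]=[C:3](N)N>>C[O:9][C:3](N)(N)[N:7]=[C:6]=O`, and what does each reacting atom carry on either side of it? C3-O9 must form and C6-O9 must break. C3-N7 drops to a single bond, and C6-N7 rises to a double bond. The steps of its class are taken from two public data sets and computed anew: those in which the same pattern of bonds between the same elements forms, breaks and changes in order.

One molecule stands on each side of the step, the two are isomers, and neither structure carries a formal charge. The reactant is a guanidine with a methoxycarbonyl group on N7. C3, the guanidine carbon, has three neighbours, all of them nitrogen: two amino groups and N7, to which it is double-bonded. Each amino group holds two hydrogens. C6, the carbonyl carbon of the methoxycarbonyl group, also has three neighbours: the carbonyl oxygen, O9 and N7. N7 carries no hydrogen and bridges C3 and C6. O9 bears the methyl group. None of the bonds to the amino groups, to the carbonyl oxygen or to the methyl group is among the bonds that change. The methoxy group passes from C6 to C3, across N7. At the saddle point the reacting atoms C3, N7, C6 and O9 form a ring of four atoms. The product is an isocyanate. New in it is the C3-O9 bond: C3 now bears the methoxy group, the two amino groups and N7, all through single bonds, and C6 bears N7 and the oxygen, each through a double bond.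

On geometries from B3LYP-D3(BJ)/def2-SVP throughout: electronic energies in the gas phase, with barriers from the minimum at the reactant end of the path. This step's barrier reads 43.0 kcal/mol at B3LYP/def2-SVP and 42.0 kcal/mol at B3LYP-D3(BJ)/def2-SVP, a move by -1.0 kcal/mol. The 72 steps of its class computed alike show -0.7 kcal/mol in the median for that change, eight of ten between -1.3 kcal/mol and -0.2 kcal/mol: this step lies inside that span. In eight of ten or more of these steps the class's median, added to the barrier at B3LYP/def2-SVP, gave the barrier at B3LYP-D3(BJ)/def2-SVP to within 0.6 kcal/mol: on a next step of the class computed alike allow for that much. On this step itself 43.0 kcal/mol with the median added gives 42.3 kcal/mol, 0.3 kcal/mol from the 42.0 kcal/mol at B3LYP-D3(BJ)/def2-SVP: within that allowance; without the median added the miss is 1.0 kcal/mol; this step is one of the 72 steps counted.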